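The groups on and next to the reacting atoms can be read from the reaction as drawn, `C[c:11]1[n:1][n:2][cH:6][n:7][n:10]1.CS(=O)(=O)[C:3](C)=[CH2:5]>>CS(=O)(=O)[C@:3]1(C)[C@H:6]2[N:2]=[N:1][C@:11](C)([N:10]=[N:7]2)[CH2:5]1`. As drawn, from left to right, this step is a Diels-Alder reaction of an azine with an alkene.

The azine `C[c:11]1[n:1][n:2][cH:6][n:7][n:10]1` is a six-membered ring of four nitrogen atoms and two carbon atoms, and the two carbons stand opposite each other. C11 carries a methyl group and has N1 and N10 as its ring neighbours. C6 carries a hydrogen and has N2 and N7 as its ring neighbours. N1 is joined to N2, and N7 is joined to N10. The alkene `[CH2:5]=[C:3](C)S(C)(=O)=O` is unsymmetrical as well. C5 is a methylene end with two hydrogens. C3 carries a methyl group and a methylsulfonyl group, attached through sulfur, and has no hydrogen.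

Two bonds form: C11-C5 and C6-C3. The methyl-bearing azine carbon thus meets the methylene end, and the hydrogen-bearing azine carbon meets the alkene carbon that carries both groups. C5-C3 drops to a single bond. In the azine ring, C11-N10, C11-N1, N7-C6 and N2-C6 each drop to a single bond, and N10-N7 and N1-N2 each rise to a double bond.

The product `C[C@:3]1(S(C)(=O)=O)[CH2:5][C@:11]2(C)[N:1]=[N:2][C@H:6]1[N:7]=[N:10]2` is bicyclic, with C11 and C6 as bridgeheads joined by three bridges of two atoms each: two nitrogen-nitrogen double bonds and the new saturated two-carbon link. C3 now bears four carbon or sulfur substituents and no hydrogen.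

On geometries from B3LYP-D3(BJ)/def2-SVP throughout: electronic energies in the gas phase, with barriers from the separated molecules. Between B3LYP/def2-SVP and B3LYP-D3(BJ)/def2-SVP this step's barrier moves by -13.0 kcal/mol: from 22.8 kcal/mol to 9.8 kcal/mol. Over 221 steps of the class, computed alike, that change has a median of -10.9 kcal/mol; its middle eight tenths run from -12.2 kcal/mol to -9.5 kcal/mol: this step lies under the lower end of that span. Add the class's median to a barrier at B3LYP/def2-SVP: in eight of ten or more of these steps the sum lay within 1.4 kcal/mol of the barrier at B3LYP-D3(BJ)/def2-SVP; on a next step of the class allow for as much. For this step the sum did not come within the allowance: 11.9 kcal/mol, 2.1 kcal/mol from its barrier at B3LYP-D3(BJ)/def2-SVP.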